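Let us read the structures as drawn. The reactant is `[H]/N=[C:3](\C)[CH2:6]/[N:5]=[CH:9]\C`. C3 is an imine carbon: it carries a methyl group, a double bond to a nitrogen that bears a hydrogen, and the methylene carbon C6. C6 in turn is joined to N5, and N5 is doubly bonded to C9, which carries a hydrogen and a methyl group. So the chain runs C3, C6, N5, C9, with a carbon-nitrogen double bond at either end.

Now the product, `[H]/N=[C:3](C)/[N+:5](=[CH:9]/C)[CH2-:6]`. Here C3 sits directly on N5, and C6 is a terminal methylene with a formal negative charge, still attached to N5, which now has a formal positive charge. Reading one drawing against the other, C3-N5 forms and C6-C3 breaks. The imine carbon moves from C6 to its neighbour N5, and at the saddle point C3, C6 and N5 make up a three-membered ring of reacting atoms, with C9 outside it.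

What do we want to know? How high is the climb for such a shift, and how far does the number differ from one level to another? We also ask where the charge-separated product lies relative to the reactant.

We fix our conventions before any energy goes on the board: the level is B3LYP-D3(BJ)/def2-SVP in the gas phase and the energies are given in electronic energy, unless something else is named; a barrier is counted from the minimum at the reactant end of the path. For the product, the calculation yields a reaction energy in electronic energy between the minima at the two ends of the path at B3LYP-D3(BJ)/def2-SVP in the gas phase that comes to 32.3 kcal/mol.

Then the barrier, level after level: on the geometries optimised at B3LYP-D3(BJ)/def2-SVP, the saddle point's and those of the minima on both sides, the barrier in electronic energy above the minimum at the reactant end of the path in the gas phase comes to 62.9 kcal/mol at B3LYP-D3(BJ)/def2-SVP, 64.0 kcal/mol at M06-2X/def2-TZVP and 66.9 kcal/mol at ωB97M-V/def2-TZVP.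

We write the shifts next to it, one level at a time. Set against B3LYP-D3(BJ)/def2-SVP, M06-2X/def2-TZVP//B3LYP-D3(BJ)/def2-SVP raises the barrier, counted from the minimum at the reactant end of the path, by 1.1 kcal/mol, both in electronic energy in the gas phase. For the product, that level has a reaction energy in electronic energy between the minima at the two ends of the path at M06-2X/def2-TZVP//B3LYP-D3(BJ)/def2-SVP in the gas phase that comes to 35.1 kcal/mol.

The remaining level comes next. Set against B3LYP-D3(BJ)/def2-SVP, ωB97M-V/def2-TZVP//B3LYP-D3(BJ)/def2-SVP raises the barrier, counted from the minimum at the reactant end of the path, by 3.9 kcal/mol, both in electronic energy in the gas phase. For the product end we note a reaction energy in electronic energy between the minima at the two ends of the path at ωB97M-V/def2-TZVP//B3LYP-D3(BJ)/def2-SVP in the gas phase that comes to 37.6 kcal/mol.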